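A forecaster working blind had the drawn structures, the list of bonds that change and the task in front of it, and no number of the calculation. The drawn reaction is `[F:8][C:6][F:9].c1ccc([C:5]#[C:2]c2ccoc2)cc1>>c1ccc([C:5]2=[C:2](c3ccoc3)[C@:6]2([F:8])[F:9])cc1`. As drawn, from left to right, this step is an addition of a singlet carbene to an alkyne (a cyclopropene forms). Partner A is `[F:8][C:6][F:9]`, which bears C6, F8 and F9, and partner B is `[C:5](#[C:2]c1ccoc1)c1ccccc1`, which bears C2 and C5. In partner A, C6 carries F8 and F9 and nothing else. In partner B, C5 and C2 are joined by a triple bond, with a phenyl ring on C5 and a furan ring on C2. That furan ring is attached through a ring carbon that is not next to its oxygen. Two bonds form, C6-C5 and C6-C2. The product is drawn with a three-membered ring. In that drawing C5 and C2 share a double bond, each keeps its ring substituent, and C6 carries both fluorines.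

The forecaster reasoned that the two fluorines would donate into the empty orbital of C6. It reasoned that this would leave a comparatively sluggish carbene. The forecaster judged the alkyne a poorer partner than an alkene would be, with pi electrons that should be more tightly held. The forecaster concluded that both features should raise the barrier above the complex. The two new bonds were expected to differ at the transition state. The forecaster reasoned that positive charge would gather on the alkyne carbon farther from C6. The forecaster argued that the furan ring on C2 should carry such charge through its oxygen, and that the phenyl ring on C5 should do so less well. C2 should therefore be the farther carbon, so C6-C5 should be the shorter bond and C6-C2 the longer one. The forecaster pictured both distances still well above single-bond values with the alkyne only slightly bent. It concluded that the transition state should be early.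

The calculation locates a saddle point with a single imaginary frequency of 247i cm-1. C6-C5 makes up 80% of the stretching of the two forming bonds in the imaginary mode, and C6-C2 makes up 20% of the stretching of the two forming bonds in the imaginary mode. How long are the forming bonds at this point? The optimised structure has C6-C5 measuring 2.09 Å at the transition state. The forecast of 2.10 Å for C6-C5 is 0.01 Å longer than the calculated value and counts as a hit. The partner distance in that structure is C6-C2 measuring 2.54 Å. For this distance, the forecast of 2.50 Å for C6-C2 is 0.04 Å shorter than the calculated value and counts as a hit. The closed ring has C6-C5 measuring 1.45 Å at the product end of the path and C6-C2 measuring 1.45 Å.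

How far have the bonds come? Bond orders are Wiberg bond orders in the IAO basis and charges are IAO charges, at B3LYP-D3(BJ)/def2-SVP. The saddle point carries C6-C5 with a bond order of 0.33 at the transition state and C6-C2 with a bond order of 0.22. The bonds already present appear as C5-C2 with a bond order of 2.35, F8-C6 with a bond order of 1.07 and C6-F9 with a bond order of 1.05. C6-C5 has made 32% of its change in bond order, and C6-C2 has made 21% of its change in bond order. On average the two forming bonds stand at 27% of their change in bond order. The blind forecast that the transition state would be early holds: the transition state is early. Along the path C6-C2 lags behind C6-C5, and the path runs in two stages through a single transition state, with no minimum between them.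

Which way does charge move? The frontier orbitals of the separate molecules begin with the HOMO of partner A at -8.2 eV at B3LYP-D3(BJ)/def2-SVP and the LUMO of partner A at -2.4 eV at B3LYP-D3(BJ)/def2-SVP. Next stand the HOMO of partner B at -5.9 eV at B3LYP-D3(BJ)/def2-SVP and the LUMO of partner B at -1.3 eV at B3LYP-D3(BJ)/def2-SVP. The gap from the HOMO of partner B to the LUMO of partner A at B3LYP-D3(BJ)/def2-SVP, 3.5 eV, is smaller than the gap from the HOMO of partner A to the LUMO of partner B at B3LYP-D3(BJ)/def2-SVP, 6.9 eV. In the computed saddle point, partner B has given up 0.14 e of charge at the transition state, and partner A has taken up 0.14 e of charge at the transition state.

What remains is the energy of the step. The level is ωB97M-V/def2-TZVP//B3LYP-D3(BJ)/def2-SVP in the gas phase and the energies are given in free energy (harmonic, 1 atm), unless something else is named; a barrier is counted from the complex of the two partners. What does it cost to bring each partner into its saddle-point shape? The electronic distortion energy of partner B at B3LYP-D3(BJ)/def2-SVP in the gas phase, 6.9 kcal/mol, is larger than that of partner A, 0.7 kcal/mol. Set against that stands an electronic interaction energy of -7.1 kcal/mol between the two distorted partners at the transition state at B3LYP-D3(BJ)/def2-SVP in the gas phase. And the step as a whole? The calculation assigns it a reaction energy of -42.8 kcal/mol in free energy (harmonic, 1 atm) between the minima at the two ends of the path at ωB97M-V/def2-TZVP//B3LYP-D3(BJ)/def2-SVP in the gas phase. How high is the climb from the complex? Keeping the structures of the saddle point and of the minima on both sides as B3LYP-D3(BJ)/def2-SVP gave them, the barrier in free energy (harmonic, 1 atm) above the complex of the two partners in the gas phase is 9.0 kcal/mol at B3LYP-D3(BJ)/def2-SVP, 10.4 kcal/mol at B3LYP/6-31G(d), 7.9 kcal/mol at PBE0-D3(BJ)/def2-SVP, 7.4 kcal/mol at PBE0-D3(BJ)/def2-TZVP and 12.3 kcal/mol at ωB97M-V/def2-TZVP. The blind forecast of 15.0 kcal/mol for the barrier in free energy (harmonic, 1 atm) above the complex of the two partners at ωB97M-V/def2-TZVP//B3LYP-D3(BJ)/def2-SVP in the gas phase lies 2.7 kcal/mol over the calculated value.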